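`C[C:9](O[C:11](N)=[C:4](C)C)=[O:6]>>C[C:9]12O[C:11]1(N)[C:4](C)(C)[O:6]2` is the first reaction, `C[n:1]1cc[cH:3][c:8]1N>>C[N:1]1[CH+]C=[C-:3][C@H:8]1N` the second reaction. They share no molecule, and each is drawn with labels on the atoms whose bonds change.

What goes into the first reaction is `C[C:9](O[C:11](N)=[C:4](C)C)=[O:6]`, an open chain. At one end stands an acetyl group: the carbonyl carbon C9 carries a methyl group and is double-bonded to the oxygen O6. An unlabelled oxygen ties C9 to C11. The linkage is an ester. C11 bears an amino group and is double-bonded to C4, and C4 carries two methyl groups.

Two bonds form. C11-C9 forms between the carbonyl carbon and the carbon that bears the amino group; these two atoms were already joined through the ester oxygen, and the new bond closes a ring of three atoms around that oxygen. C4-O6 forms between the carbon with the two methyl groups and the carbonyl oxygen. C11-C4 drops to a single bond, and C9-O6 drops to a single bond. Every atom keeps the neighbours it had. C9, C11, C4 and O6 make up the ring of four atoms at the saddle point.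

The product `CC1(C)OC2(C)OC12N` has two rings that share one edge: a ring of three atoms, made of two carbons and the ester oxygen, and a ring of four atoms, made of three carbons and the former carbonyl oxygen. The carbonyl group and the carbon-carbon double bond are gone; the amino group and the three methyl groups are where they were. Counted off the drawing, the chain has eleven bonds to hydrogen, nine in the methyl groups and two in the amino group, and none of them is touched.

The level is ωB97M-V/def2-TZVP on geometries from B3LYP-D3(BJ)/def2-SVP in the gas phase throughout; each barrier is counted from the minimum at the reactant end of the path. Temperature 298.15 K; zero-point and thermal terms from a frequency calculation at B3LYP-D3(BJ)/def2-SVP.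

For the first reaction, in kcal/mol: 75.6 in electronic energy, 73.4 with zero-point energy, 72.7 as an enthalpy, 75.6 as a free energy (harmonic, 1 atm), 74.7 as a free energy (low modes after Grimme, 1 M).

The second reaction starts from `C[n:1]1cc[cH:3][c:8]1N`, a ring of five atoms, one nitrogen and four carbons. The ring nitrogen N1 carries a methyl group. Its neighbour C8 carries an amino group. Next along the ring comes C3, which holds the hydrogen H3. The two remaining ring carbons, unlabelled, hold one hydrogen each.

One hydrogen moves to the adjacent carbon. C3-H3 breaks and C8-H3 forms. C3, C8 and H3 make up a ring of three atoms at the saddle point, and N1 stands outside it.

In the product `C[N:1]1[CH+]C=[C-:3][C@H:8]1N` C8 has four single bonds: to N1, to C3, to the amino nitrogen and to the former H3. C3 is left bare of hydrogen and is drawn with a negative formal charge and a double bond to the next ring carbon. The carbon on the other side of N1 is drawn with a positive formal charge. The ring stays closed, and the methyl group and the amino group stay where they were. Eight bonds to hydrogen are counted off the starting ring: three in the methyl group, two in the amino group, three on ring carbons.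

The barrier of the second reaction, kind by kind, in kcal/mol: 71.9 (electronic energy), 69.2 (with zero-point energy), 69.0 (enthalpy), 69.6 (free energy, harmonic, 1 atm), 69.5 (free energy, low modes after Grimme, 1 M).

A move of the standard state from 1 atm to 1 M changes neither free-energy barrier: one species goes in and one saddle point comes out in each reaction. What is left of the last step once the standard state is set aside, -0.9 in the first reaction and -0.1 kcal/mol in the second, is the low modes' treatment after Grimme.

Set side by side by what the drawings show, one or more of the bonds that form or break in the second reaction end at a hydrogen atom, in the first reaction none does; both start from one molecule and end as one.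

Other things differ in the drawings too. One reaction starts from an open chain and ends with two rings fused along one edge; the other starts from a ring and ends with the same ring. The chain joins heavy atoms, carbon to carbon and carbon to oxygen, and turns two double bonds into single bonds; the ring passes one hydrogen between neighbouring carbons. The chain holds two oxygen atoms, the ring holds none. The bicyclic product is drawn without formal charges, the shifted ring with a pair of them.

Some things are alike. Each molecule bears an amino group on a carbon whose bonds change, and at least one methyl group that takes no part. In each, every atom of the start is present at the end.

With four heavy atoms closing the ring and every hydrogen a bystander, -2.2 kcal/mol is the first reaction's zero-point step; the 2,894 reactions from one molecule with no hydrogen among the atoms whose bonds form or break, whose changing bonds close a ring of four, have a median of -1.9, with the first tenth at -3.3 and the last at -0.8 kcal/mol: it lies between the two tenths. For the hydrogen that passes from ring carbon to ring carbon, among the 830 reactions from one molecule, where a hydrogen goes from carbon to carbon, the zero-point step has a median of -3.7 and its first and last tenth at -5.2 and -2.7 kcal/mol: the second reaction's, -2.7 kcal/mol, lies just at the last of these two tenths.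

Chain and ring placed next to each other, zero-point energy shifts the first reaction's barrier by -2.2 and the second's by -2.7 kcal/mol: the two steps are about the same. With C3-H3 the bond that breaks, the first reaction has eleven modes above 2,500 cm-1 in the reactant and eleven at the saddle point; the second has eight and seven; in both the first count equals the number of bonds to hydrogen atoms. Of the two zero-point steps the modes above 2,500 cm-1 give -0.1 in the first reaction and -4.7 kcal/mol in the second, 4.6 kcal/mol apart, the lower in the second reaction; all other modes together give -2.1 in the first and +2.0 kcal/mol in the second. Against other pairs in which one reaction moves a hydrogen and the other leaves all in place, this pair's two zero-point steps are about the same; in 79 of 100 pairs of this kind the zero-point step is the lower where a hydrogen is among the atoms whose bonds form or break.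

Between the ring closure and the hydrogen shift, in electronic energy the first reaction's barrier is the higher by 3.7 kcal/mol, in free energy (low modes after Grimme, 1 M) by 5.2 kcal/mol: the gap has grown by 1.5 kcal/mol.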